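Notes on one step, forecast told before the numbers. The forecaster could see the structures, the bonds that change, the level and the medium; it could see no number of the calculation.

The reaction as drawn: `CC(=O)[N-:2][N+:6](C)=[CH2:3].Clc1ccc([C:7]#[CH:4])cc1>>CC(=O)[N:2]1[N:6](C)[CH2:3][CH:4]=[C:7]1c1ccc(Cl)cc1`. As drawn, from left to right, this step is a 1,3-dipolar cycloaddition of an azomethine imine to an alkyne. Partner A is `[CH2:3]=[N+:6](C)[N-:2]C(C)=O`, which bears N2, C3 and N6, and partner B is `[CH:4]#[C:7]c1ccc(Cl)cc1`, which bears C4 and C7.

Read off the drawing: C3-C4 and N2-C7 are the two new bonds, C3-N6 drops to a single bond, and C4-C7 drops from a triple to a double bond. In partner A the formal charges sit on N2, negative, and on N6, positive. N2 carries the acetyl group, and C7 carries the chloroaryl ring. The ring of the drawn product has five atoms.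

The forecaster reasoned that the acetyl group would pull electron density out of N2 and blunt its nucleophilicity. It thought of C3 as the electrophilic end of the dipole. The forecaster argued that the aryl ring would stabilize positive character at C7, which should leave C4 as the nucleophilic end of the triple bond. C3 with C4 should then be the matched pairing. The forecaster concluded that C3-C4 would be the shorter forming bond at the transition state. N2-C7 was expected to lag noticeably, because the acyl group would deactivate the nitrogen and C7 would carry partial positive charge comfortably. On the height, the forecaster judged the frontier gap moderate, since the acyl group would lower the dipole's energy and the chloroaryl group would only weakly activate the alkyne. It also reasoned that a barrier counted from the preformed complex would include stabilization to be given back. The forecaster pictured forming bonds that would still be long and a ring that would be far from closed, so it concluded that the transition state would sit roughly midway and be central.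

Now the computed saddle point, which has a single imaginary frequency of 373i cm-1. The path has a single stage.

Taking the bonds by label, the optimised structure has a C3-C4 distance of 2.08 Å at the transition state. The forecast of 2.20 Å for C3-C4 proved 0.12 Å too long, which counts as a hit. The other forming bond stands at an N2-C7 distance of 2.69 Å. The forecast of 2.55 Å for N2-C7 proved 0.14 Å too short, which counts as a hit. For scale, the path ends with a C3-C4 distance of 1.51 Å at the product end of the path and an N2-C7 distance of 1.42 Å.

The charges are IAO charges and the bond orders are of Wiberg's kind, in the IAO basis, at B3LYP-D3(BJ)/def2-SVP. With that settled, the saddle point has a C3-C4 bond order of 0.39 at the transition state and an N2-C7 bond order of 0.13. The old multiple bonds of the partners stand at a C3-N6 bond order of 1.37 and a C4-C7 bond order of 2.47. C3-C4 has made 38% of its change in bond order, and N2-C7 has made 12% of its change in bond order. On average the two forming bonds stand at 25% of their change in bond order. The blind forecast that the transition state would be central does not hold: the transition state is early. As for the motion at the saddle point, of the stretching of the two forming bonds in the imaginary mode, C3-C4 makes up 90%. Along the path N2-C7 lags behind C3-C4.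

That leaves the energy. The setting, unless another is named: electronic energy, ωB97M-V/def2-TZVP//B3LYP-D3(BJ)/def2-SVP, the gas phase, with a barrier measured from the complex of the two partners. Bending each partner into its transition-state shape costs energy: the electronic distortion energy of partner B at B3LYP-D3(BJ)/def2-SVP in the gas phase, 8.2 kcal/mol, is smaller than that of partner A, 10.7 kcal/mol. Against that stands an electronic interaction energy of -15.4 kcal/mol between the two distorted partners at the transition state at B3LYP-D3(BJ)/def2-SVP in the gas phase. Over the whole step the path has a reaction energy of -50.8 kcal/mol at ωB97M-V/def2-TZVP//B3LYP-D3(BJ)/def2-SVP in the gas phase, in electronic energy, between the minima at the two ends of the path. Level after level on the same structures (the saddle point and the minima on both sides, from B3LYP-D3(BJ)/def2-SVP), the barrier in electronic energy above the complex of the two partners in the gas phase reads 13.6 kcal/mol at B3LYP-D3(BJ)/def2-SVP, 14.9 kcal/mol at M06-2X/6-31G(d), 11.7 kcal/mol at PBE0-D3(BJ)/def2-SVP, 17.3 kcal/mol at ωB97X-D/6-311+G(d,p) and 17.2 kcal/mol at ωB97M-V/def2-TZVP. The blind forecast of 19.0 kcal/mol for the barrier in electronic energy above the complex of the two partners at ωB97M-V/def2-TZVP//B3LYP-D3(BJ)/def2-SVP in the gas phase proved 1.8 kcal/mol too high, which counts as a hit.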